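How high is the barrier when this benzylic alcohol meets this aldehyde?

Let us take the drawing step by step, beginning with the reaction itself: `Brc1ccc([CH2:9][OH:1])cc1.CC(C)[CH:8]=[O:5]>>Brc1ccc([CH:9]=[O:1])cc1.CC(C)[CH2:8][OH:5]`.

The step drawn here, read from left to right, is an uncatalysed transfer of two hydrogens from an alcohol to a carbonyl group.

Look at what sits on the reacting atoms. In the alcohol `[OH:1][CH2:9]c1ccc(Br)cc1`, C9 bears a hydroxyl group, two hydrogens, one of them H9, and a benzene ring with a bromine atom para to C9. The hydroxyl group consists of O1 and H1. In the aldehyde `CC(C)[CH:8]=[O:5]`, C8 is double-bonded to O5 and bears one hydrogen and an isopropyl group, whose central carbon carries two methyl groups and one hydrogen. All the species are neutral as drawn.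

Now follow the two hydrogens. H9 is the one on carbon: H9-C9 breaks and H9-C8 forms. H1 is the one on oxygen: O1-H1 breaks and H1-O5 forms. C9-O1 rises to a double bond, and C8-O5 drops to a single bond. The products are the aldehyde `[O:1]=[CH:9]c1ccc(Br)cc1`, where C9 now bears one hydrogen, and the alcohol `CC(C)[CH2:8][OH:5]`, where C8 now bears two hydrogens and O5 bears the former H1.

Both barriers count from the separated molecules, at B3LYP-D3(BJ)/def2-SVP in the gas phase, with geometries and harmonic frequencies of that level; in this class two molecules meet at the saddle point. Zero-point energy is what a molecule's vibrations keep at absolute zero; a barrier takes in its change from starting point to saddle point. The electronic barrier of this step, 16.3 kcal/mol, becomes 13.4 kcal/mol with zero-point energy: the correction amounts to -2.9 kcal/mol. In the 131 steps counted for this class the median correction is -2.4 kcal/mol, four in five from -2.9 kcal/mol to -2.0 kcal/mol; this step's correction lies at the lower end of that range. A margin of 0.5 kcal/mol around the electronic barrier less 2.4 kcal/mol took in at least four in five of these steps: keep it for a further step. What the median correction gives here, 13.9 kcal/mol, misses the computed 13.4 kcal/mol by 0.5 kcal/mol: inside the margin. B3LYP-D3(BJ)/def2-SVP puts this step's electronic barrier too low: on the same geometries ωB97M-V/def2-TZVP gives 25.4 kcal/mol.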